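Question: for the opening of the ring in `C[C@@:2]1(N)[CH:3]=[C:7]([O-])[N@@+:8]1(C)O` to the open chain `C/C(N)=C\C(=O)N(C)O`, say which bonds change, where the transition state lies on the path, and how high the barrier is.

Apart from the bond between C7 and its oxygen, the bonds that change all lie in one ring of four atoms: C2, C3, C7 and N8. With labels, the reactant is `C[C@@:2]1(N)[CH:3]=[C:7]([O-])[N@@+:8]1(C)O`. C2 carries a methyl group and an amino group. C3 carries one hydrogen. C7 carries an oxygen drawn with a negative formal charge. N8 carries a methyl group and a hydroxyl group, has four bonds, and is drawn with a positive formal charge. In the ring, C2 is joined to C3 and to N8, C3 is joined to C7 by a double bond, and C7 is joined to N8.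

The product with labels is `C/[C:2](N)=[CH:3]\[C:7](=O)[N:8](C)O`. The ring is gone and both formal charges are gone with it. One bond breaks, N8-C2. The bond C2-C3 rises to a double bond. The bond C7-C3 drops to a single bond. The oxygen on C7 is now drawn as a carbonyl oxygen, and N8 keeps its methyl group, its hydroxyl group and its link to C7. The whole change reads `C[C@@:2]1(N)[CH:3]=[C:7]([O-])[N@@+:8]1(C)O>>C/[C:2](N)=[CH:3]\[C:7](=O)[N:8](C)O`.

Three things are open. Does the path pass through any resting place between the ring and the chain? Where on the path does the transition state lie? How high is the climb to it?

A word on the measures comes before the walk along the path: the bond orders are of Wiberg's kind, in the IAO basis and the charges are IAO charges. For the energies, unless something else is named, an energy here is an electronic energy at B3LYP-D3(BJ)/def2-SVP in the gas phase, and a barrier is counted from the minimum at the reactant end of the path.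

On the course of the path, the path runs in one stage. The bond to watch from the reactant end onward is the one that opens the ring. As for the top of the path, the transition state lies at 28% of the stretch of the path in which the bonds change, and judged by how far the bond changes have come, the transition state is early. The molecule at that place is still a ring with one stretched side: at 28% of the stretch of the path in which the bonds change the electronic energy at B3LYP-D3(BJ)/def2-SVP in the gas phase is 1.4 kcal/mol above the minimum at the reactant end of the path, with N8-C2 at 1.95 Å (bond order 0.45). The progress of the breaking bond can be located as well: N8-C2 is half changed at 37% of the stretch of the path in which the bonds change.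

The height of the climb is then the next thing to ask for. The path itself has a barrier of 1.4 kcal/mol in electronic energy above the minimum at the reactant end of the path at B3LYP-D3(BJ)/def2-SVP in the gas phase. A single-point energy on the same geometries yields a barrier of 3.2 kcal/mol in electronic energy above the minimum at the reactant end of the path at ωB97M-V/def2-TZVP//B3LYP-D3(BJ)/def2-SVP in the gas phase.

Past the top, the thing to look at is again the distance between N8 and C2, and with it the energy relative to the starting ring. In the middle of the stretch the computed picture is this: at 50% of the stretch of the path in which the bonds change the electronic energy at B3LYP-D3(BJ)/def2-SVP in the gas phase is 0.2 kcal/mol below the minimum at the reactant end of the path, with N8-C2 at 2.14 Å (bond order 0.26).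

What remains is the end of the stretch, where the four atoms no longer close a ring and the chain of the product is in place. What is left of the old bond there, and where does the energy stand? In the calculation, at 100% of that stretch the energy is -11.8 kcal/mol, with N8-C2 at 2.48 Å (bond order 0.06).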